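Which bonds change in `O=[C:1]1[C@@H:9]2C[C@@H](c3ccsc3)[C@@H:2]([CH:3]=[CH:7]2)[O:5]1>>O=[C:1]=[O:5].c1cc([C@@H]2C[CH:9]=[CH:7][CH:3]=[CH:2]2)cs1`, and what sits at the reacting atoms?

Start from what the drawing puts around them. C2 bears one hydrogen, and its neighbour outside the reacting atoms is a ring carbon that carries a thienyl group and one hydrogen. C9 also bears one hydrogen, and its neighbour outside the reacting atoms is a methylene carbon, which is bonded to that thienyl-bearing carbon.

The step drawn here, read from left to right, is a retro-Diels-Alder loss of carbon dioxide from the bicyclic adduct of a 2-pyrone and an alkene.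

The reactant `O=[C:1]1[O:5][C@@H:2]2[CH:3]=[CH:7][C@H:9]1C[C@H]2c1ccsc1` is a bicyclic lactone. C1 is its carbonyl carbon, joined to the ring oxygen O5 and to the bridgehead C9, and O5 is joined to the other bridgehead, C2. Three bridges of two atoms each link C2 and C9: the pair O5 and C1, the alkene pair C3 and C7, and the saturated pair that holds the thienyl group. The product side has two molecules. One is carbon dioxide, `O=[C:1]=[O:5]`, built from C1, O5 and the carbonyl oxygen. The other is a thienyl-substituted cyclohexadiene, `[CH:7]1=[CH:9]C[C@@H](c2ccsc2)[CH:2]=[CH:3]1`, a ring of six carbons. C9-C1 breaks and C2-O5 breaks, and no two atoms that are unbonded in the reactant are bonded in the products. C9-C7 rises to a double bond, as does C3-C2, while C7-C3 drops to a single bond. O5-C1 rises to a double bond.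

A reaction energy is the difference between the separate, relaxed molecules of the two sides; both levels are run on one set of geometries, from B3LYP-D3(BJ)/def2-SVP; the energies are electronic, in the gas phase. At B3LYP-D3(BJ)/def2-SVP this step's reaction energy is -2.8 kcal/mol; at ωB97M-V/def2-TZVP it is -1.3 kcal/mol: the reaction energy shifts by +1.5 kcal/mol. For this class (384 counted steps), shifts run from +0.7 kcal/mol to +2.7 kcal/mol in eight cases of ten, with a median of +1.5 kcal/mol; this step, one of those counted, lies inside that span. With a further step of this class in hand, its reaction energy at B3LYP-D3(BJ)/def2-SVP plus 1.5 kcal/mol stands for the one at ωB97M-V/def2-TZVP, give or take 1.2 kcal/mol (how far that span reaches from its median); that margin is on the change of level alone. Worked on this step, -2.8 kcal/mol plus 1.5 kcal/mol makes -1.3 kcal/mol: the value at ωB97M-V/def2-TZVP, to the tenth.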